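`C1CC1[N+:5](=[CH2:8])[O-:4].COC(OC)[C:2]#[CH:1]>>COC(OC)[C:2]1=[CH:1][CH2:8][N:5](C2CC2)[O:4]1`

`CC[N+:5](=[CH2:8])[O-:4].COC(OC)[C:2]#[CH:1]>>CC[N:5]1[CH2:8][CH:1]=[C:2](C(OC)OC)[O:4]1`

As drawn, from left to right, either reaction is a 1,3-dipolar cycloaddition of a nitrone to an alkyne.

Both reactions use the same alkyne and the same nitrone core. The alkyne is a terminal one: C1 carries a hydrogen, and C2 carries a dimethoxymethyl group. The nitrone core is a methylene carbon, C8, double-bonded to a positively charged nitrogen, N5, which also holds a negatively charged oxygen, O4. Two bonds form in each reaction: C8-C1 joins the methylene end of the nitrone to the hydrogen-bearing alkyne carbon, and O4-C2 joins the oxygen to the carbon with the dimethoxymethyl group. No bond breaks outright as drawn. C8-N5 drops to a single bond, and C1-C2 goes from a triple bond to a double bond. The one change is the group on N5: the cyclopropyl member has a cyclopropyl ring there, attached through one ring carbon, and the ethyl member has an ethyl group. This group sits on neither atom that gains a new bond: N5 stands next to C8 and O4, the two nitrone atoms that do. Each product is a neutral five-membered ring of O4, N5, C8, C1 and C2, carrying the dimethoxymethyl group on C2 and the member's own group on N5.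

Two barriers that lie 1.0 kcal/mol or less apart count as too close to call; every barrier below is an electronic energy in the gas phase; for either member a barrier is the height above the separated molecules; the geometries come from B3LYP-D3(BJ)/def2-SVP for both levels.

The cyclopropyl member comes to a barrier of 11.9 kcal/mol at B3LYP/def2-SVP, the ethyl member to one of 13.1 kcal/mol: the two lie 1.2 kcal/mol apart, and the cyclopropyl member has the lower barrier.

The cyclopropyl member's barrier stands at 4.5 kcal/mol and the ethyl member's at 5.4 kcal/mol at B3LYP-D3(BJ)/def2-SVP; the gap, 0.9 kcal/mol, is too close to call.

Going from B3LYP/def2-SVP to B3LYP-D3(BJ)/def2-SVP, the barrier of the cyclopropyl member moves by -7.4 kcal/mol, that of the ethyl member by -7.7 kcal/mol; the gap between the two, counted as the ethyl member's barrier less the cyclopropyl member's, changes from +1.2 kcal/mol to +0.9 kcal/mol, by 0.3 kcal/mol.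

Among 334 counted pairs that 339 reactions of the class form, a barrier's move has a median size of 7.4 kcal/mol, a gap's move one of 0.6 kcal/mol, and eight of ten gaps move by no more than 1.1 kcal/mol; the order that is called at B3LYP/def2-SVP, in 221 pairs, stands at B3LYP-D3(BJ)/def2-SVP in 190, is turned round in 2 and is too close to call in 29; the count takes in this pair too.

For a further pair of this class, the gap at B3LYP-D3(BJ)/def2-SVP is estimated as the gap at B3LYP/def2-SVP, plus or minus 1.1 kcal/mol in eight cases of ten; a single barrier is another matter: its median move, 7.4 kcal/mol, is at least twice the gap's, 0.6 kcal/mol; none of these numbers says how accurate either level is.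

For this pair the gap's move is 0.3 kcal/mol: within the 1.1 kcal/mol that covers eight cases of ten; the pair's order, called at B3LYP/def2-SVP, comes too close to call at B3LYP-D3(BJ)/def2-SVP.

How often such an estimate holds was counted on some computed cases of the class; for further cases it may hold less often.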